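The forecaster thought at once of a cycloaddition in which one ring closure does all the work. I start there too, from the structures alone. The reaction is `CC[C:8](C)=[N+:3]=[N-:7].C[Se][CH:5]=[CH2:6]>>CC[C@@:8]1(C)[N:3]=[N:7][C@H:5]([Se]C)[CH2:6]1`. To fix the names, partner A is `CC[C:8](C)=[N+:3]=[N-:7]`, which bears N3, N7 and C8, and partner B is `[CH2:6]=[CH:5][Se]C`, which bears C5 and C6. C8 bears an ethyl and a methyl group. C5 bears the methylselanyl group, and C6 is the methylene end of the alkene. I read off what has to happen. C8-C6 forms. N7-C5 forms. The product is a ring of five atoms, made of C8, N3, N7, C5 and C6.

Now the forecaster's reasoning, step by step. The forecaster reasoned that C8 would be the nucleophilic end of its molecule. The forecaster thought that the two alkyl groups on C8 should push electron density onto it. The forecaster argued that the methylselanyl group on C5 would push electron density toward C6. Both molecules were thought to be rich in electrons, so the forecaster judged that their frontier orbitals would pair only moderately. From that it reasoned that the barrier should sit somewhat above that of a plain case of this ring closure.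

Then the geometry. The forecaster expected both new bonds to be long at the saddle point. The forecaster expected N7-C5 to be the longer of the two. The forecaster reasoned that a reaction releasing much energy should have a saddle point close to the starting molecules, since a ring would replace two pi bonds.

That is the whole forecast. I commit to it and move on to the calculation.

Geometry comes before energy. I ask where the carbon-carbon contact stands. The optimised saddle point has C8-C6 at 2.20 Å at the transition state. The forecast of 2.30 Å for C8-C6 came out 0.10 Å too long, which counts as a hit. For scale, the finished ring has C8-C6 at 1.55 Å at the product end of the path.

Next the nitrogen-carbon contact. Here the computed structure shows N7-C5 at 2.37 Å at the transition state. On this second distance, the forecast of 2.50 Å for N7-C5 came out 0.13 Å too long, which counts as a hit. The finished ring has N7-C5 at 1.48 Å at the product end of the path.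

How far have the bonds come? I need a convention for that: the charges are IAO charges and the bond orders are of Wiberg's kind, in the IAO basis, at B3LYP-D3(BJ)/def2-SVP. With it in hand, C8-C6 stands at 36% of its change in bond order at the transition state, and N7-C5 stands at 27% of its change in bond order. Over the pair, the two forming bonds have made 32% of their change in bond order on average. That brings me to the place of the saddle point on the path. The blind forecast that the transition state would be early holds: the saddle point is early.

Does charge move between the two molecules? In the calculation, partner A has given up 0.10 e of charge at the transition state.

Now the energies, and again a convention: unless something else is named, an energy here is an electronic energy at M06-2X/def2-TZVP on geometries from B3LYP-D3(BJ)/def2-SVP in the gas phase, and a barrier is counted from the separated molecules. I take the end of the path before the climb. The ring closure comes with a -38.9 kcal/mol reaction energy in electronic energy between the separate, relaxed molecules of the two sides at M06-2X/def2-TZVP//B3LYP-D3(BJ)/def2-SVP in the gas phase.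

What does the climb consist of? At the level of the geometry, the 17.1 kcal/mol of electronic energy to distort partner A, the 7.6 kcal/mol of electronic energy to distort partner B and the electronic interaction energy of -16.5 kcal/mol between them add up to the barrier of 8.2 kcal/mol in electronic energy above the separated molecules at B3LYP-D3(BJ)/def2-SVP in the gas phase.

One question is left, the height of the climb at the level that was asked for. The calculation finds a 13.3 kcal/mol barrier in electronic energy above the separated molecules at M06-2X/def2-TZVP//B3LYP-D3(BJ)/def2-SVP in the gas phase. The blind forecast of 17.0 kcal/mol for the barrier in electronic energy above the separated molecules at M06-2X/def2-TZVP//B3LYP-D3(BJ)/def2-SVP in the gas phase came out 3.7 kcal/mol too high.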